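`C[S:3]c1cccc(F)c1.C[C:2](=[O:5])[O:9][OH:4]`

The sulfur S3 carries a methyl group and a benzene ring with a fluorine meta to the sulfur. On the other molecule, O4 holds H4 and is joined to O9, and O9 sits on the carbonyl carbon C2, which also bears O5 and a methyl group. Drawn in full, the step is `C[S:3]c1cccc(F)c1.C[C:2](=[O:5])[O:9][OH:4]>>C[S@@:3](c1cccc(F)c1)=[O:4].C[C:2]([OH:5])=[O:9]`. Two bonds form, S3-O4 and H4-O5, and two break, O4-H4 and O4-O9. On the acid side, C2-O5 drops to a single bond and O9-C2 rises to a double bond.

The step drawn here, read from left to right, is an oxidation of a sulfide or thiophene at sulfur by a peracid. The barrier is computed for the neutral sulfide and the neutral peracid in the gas phase, so it gives no rate, and this step alone does not show how a sulfide compares with its sulfoxide.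

The saddle point and the minima on both sides were optimised at B3LYP-D3(BJ)/def2-SVP, and every other level here is a single point on those structures. How high is the barrier on these structures, and how far does that number differ from level to level? What happens to the reaction energy from one level to another?

Unless the sentence names something else, read every energy as electronic energy at B3LYP-D3(BJ)/def2-SVP in the gas phase and every barrier as measured from the separated molecules. For the structures as optimised, the calculation finds a barrier of 6.8 kcal/mol at B3LYP-D3(BJ)/def2-SVP in the gas phase, in electronic energy, above the separated molecules. Beside it stands a -28.7 kcal/mol reaction energy at B3LYP-D3(BJ)/def2-SVP in the gas phase, in electronic energy, between the separate, relaxed molecules of the two sides.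

Now the same functional with a second basis set, which brings a barrier of 7.0 kcal/mol at B3LYP-D3(BJ)/def2-TZVP//B3LYP-D3(BJ)/def2-SVP in the gas phase, in electronic energy, above the separated molecules. The reaction comes out with a -42.6 kcal/mol reaction energy at B3LYP-D3(BJ)/def2-TZVP//B3LYP-D3(BJ)/def2-SVP in the gas phase, in electronic energy, between the separate, relaxed molecules of the two sides. In electronic energy in the gas phase, the change from B3LYP-D3(BJ)/def2-SVP to B3LYP-D3(BJ)/def2-TZVP//B3LYP-D3(BJ)/def2-SVP moves the barrier, counted from the separated molecules, by 0.2 kcal/mol: the two values count as about the same.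

What does another functional give on the original basis set? The answer for the saddle point is a barrier of 17.4 kcal/mol at ωB97X-D/def2-SVP//B3LYP-D3(BJ)/def2-SVP in the gas phase, in electronic energy, above the separated molecules. For the two sides, the figure is a -29.0 kcal/mol reaction energy at ωB97X-D/def2-SVP//B3LYP-D3(BJ)/def2-SVP in the gas phase, in electronic energy, between the separate, relaxed molecules of the two sides. In electronic energy in the gas phase, the change from B3LYP-D3(BJ)/def2-SVP to ωB97X-D/def2-SVP//B3LYP-D3(BJ)/def2-SVP raises the barrier, counted from the separated molecules, by 10.6 kcal/mol.

That functional with a third basis set brings a barrier of 14.8 kcal/mol at ωB97X-D/6-311+G(d,p)//B3LYP-D3(BJ)/def2-SVP in the gas phase, in electronic energy, above the separated molecules. Its figure for the two sides is a -33.1 kcal/mol reaction energy at ωB97X-D/6-311+G(d,p)//B3LYP-D3(BJ)/def2-SVP in the gas phase, in electronic energy, between the separate, relaxed molecules of the two sides. In electronic energy in the gas phase, the change from B3LYP-D3(BJ)/def2-SVP to ωB97X-D/6-311+G(d,p)//B3LYP-D3(BJ)/def2-SVP raises the barrier, counted from the separated molecules, by 8.0 kcal/mol.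

A further functional, paired with the second basis set, has a barrier of 17.7 kcal/mol at ωB97M-V/def2-TZVP//B3LYP-D3(BJ)/def2-SVP in the gas phase, in electronic energy, above the separated molecules. The two sides stand at a -42.3 kcal/mol reaction energy at ωB97M-V/def2-TZVP//B3LYP-D3(BJ)/def2-SVP in the gas phase, in electronic energy, between the separate, relaxed molecules of the two sides. In electronic energy in the gas phase, the change from B3LYP-D3(BJ)/def2-SVP to ωB97M-V/def2-TZVP//B3LYP-D3(BJ)/def2-SVP raises the barrier, counted from the separated molecules, by 10.9 kcal/mol.

The last functional, on the third basis set, has a barrier of 18.7 kcal/mol at M06-2X/6-311+G(d,p)//B3LYP-D3(BJ)/def2-SVP in the gas phase, in electronic energy, above the separated molecules. For the two sides it has a -32.4 kcal/mol reaction energy at M06-2X/6-311+G(d,p)//B3LYP-D3(BJ)/def2-SVP in the gas phase, in electronic energy, between the separate, relaxed molecules of the two sides. In electronic energy in the gas phase, the change from B3LYP-D3(BJ)/def2-SVP to M06-2X/6-311+G(d,p)//B3LYP-D3(BJ)/def2-SVP raises the barrier, counted from the separated molecules, by 11.9 kcal/mol.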